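`C[N:4]=[N+:2]=[N-:8].NC(=O)[CH:5]=[CH2:9]`

Two bonds have to be made: N4-C9 forms and N8-C5 forms. Nothing is broken outright. The partners are the azide `C[N:4]=[N+:2]=[N-:8]` and the acrylamide `NC(=O)[CH:5]=[CH2:9]`. N4 is the azide nitrogen that carries the methyl group, N8 is the terminal nitrogen, and N2 lies between them. C9 is the methylene end of the alkene, and C5 is the carbon that bears the amide group. As drawn, C9-C5 drops to a single bond, and N4-N2 drops to a single bond as well. The product `C[N:4]1[N:2]=[N:8][C@H:5](C(N)=O)[CH2:9]1` is a five-membered ring in which the amide-bearing carbon is attached to N8 and the methylene carbon to N4.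

At the saddle point the reacting atoms N4, N2, N8, C5 and C9 form a ring of five atoms, and the amide carbonyl group is s-cis to the reacting C9-C5 double bond. The saddle point and the minima on both sides of it were optimised at B3LYP-D3(BJ)/def2-SVP in the gas phase. All other levels were then applied as single points to those same structures.

For someone planning to use such a number, the questions are practical ones. How high is the barrier to this ring closure? How far does the answer differ when another level is chosen for the energy? A word on conventions comes before any energy: barriers are counted from the separated molecules; unless something else is named they are given in electronic energy, in the gas phase, at B3LYP-D3(BJ)/def2-SVP.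

The shifts come before the barriers, beginning with the geometry's own method in the other basis set: going from B3LYP-D3(BJ)/def2-SVP to B3LYP-D3(BJ)/def2-TZVP//B3LYP-D3(BJ)/def2-SVP, in electronic energy in the gas phase, raises the barrier, counted from the separated molecules, by 3.8 kcal/mol. Next are the two levels with the second method. Going from B3LYP-D3(BJ)/def2-SVP to M06-2X/6-311+G(d,p)//B3LYP-D3(BJ)/def2-SVP, in electronic energy in the gas phase, raises the barrier, counted from the separated molecules, by 3.9 kcal/mol. Going from B3LYP-D3(BJ)/def2-SVP to M06-2X/def2-TZVP//B3LYP-D3(BJ)/def2-SVP, in electronic energy in the gas phase, raises the barrier, counted from the separated molecules, by 7.0 kcal/mol. The third method closes the list, again with two basis sets. Going from B3LYP-D3(BJ)/def2-SVP to PBE0-D3(BJ)/def2-SVP//B3LYP-D3(BJ)/def2-SVP, in electronic energy in the gas phase, moves the barrier, counted from the separated molecules, by 0.6 kcal/mol, which counts as about the same. Going from B3LYP-D3(BJ)/def2-SVP to PBE0-D3(BJ)/def2-TZVP//B3LYP-D3(BJ)/def2-SVP, in electronic energy in the gas phase, raises the barrier, counted from the separated molecules, by 2.5 kcal/mol.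

Now the barriers themselves, in the same order of levels. For this cycloaddition, the barrier in electronic energy above the separated molecules in the gas phase, always with the saddle point and the minima on both sides as optimised at B3LYP-D3(BJ)/def2-SVP, comes to 9.0 kcal/mol at B3LYP-D3(BJ)/def2-SVP, 12.7 kcal/mol at B3LYP-D3(BJ)/def2-TZVP, 12.9 kcal/mol at M06-2X/6-311+G(d,p), 16.0 kcal/mol at M06-2X/def2-TZVP, 8.4 kcal/mol at PBE0-D3(BJ)/def2-SVP and 11.4 kcal/mol at PBE0-D3(BJ)/def2-TZVP.

What does the ring closure give back once both new bonds are in place? The geometry's own level yields a reaction energy of -31.9 kcal/mol in electronic energy between the separate, relaxed molecules of the two sides at B3LYP-D3(BJ)/def2-SVP in the gas phase. With the other basis set the calculation finds a reaction energy of -24.7 kcal/mol in electronic energy between the separate, relaxed molecules of the two sides at B3LYP-D3(BJ)/def2-TZVP//B3LYP-D3(BJ)/def2-SVP in the gas phase. The second method returns a reaction energy of -34.4 kcal/mol in electronic energy between the separate, relaxed molecules of the two sides at M06-2X/6-311+G(d,p)//B3LYP-D3(BJ)/def2-SVP in the gas phase. Its other basis set comes to a reaction energy of -30.8 kcal/mol in electronic energy between the separate, relaxed molecules of the two sides at M06-2X/def2-TZVP//B3LYP-D3(BJ)/def2-SVP in the gas phase. The third method has a reaction energy of -40.3 kcal/mol in electronic energy between the separate, relaxed molecules of the two sides at PBE0-D3(BJ)/def2-SVP//B3LYP-D3(BJ)/def2-SVP in the gas phase. The final entry is a reaction energy of -34.7 kcal/mol in electronic energy between the separate, relaxed molecules of the two sides at PBE0-D3(BJ)/def2-TZVP//B3LYP-D3(BJ)/def2-SVP in the gas phase.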